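Which groups sit on the reacting atoms? The reaction as drawn is `C=CC[N+:7](=[CH2:6])[O-:1].C[Se][CH:3]=[CH2:2]>>C=CC[N:7]1[CH2:6][C@H:3]([Se]C)[CH2:2][O:1]1`. The step drawn here, read from left to right, is a 1,3-dipolar cycloaddition of a nitrone to an alkene.

What does the nitrone bring? In `C=CC[N+:7](=[CH2:6])[O-:1]`, N7 bears a formal positive charge and an allyl group, O1 bears a formal negative charge, and C6 is a methylene end joined to N7 by a double bond.

What does the alkene bring? In `[CH2:2]=[CH:3][Se]C`, C3 carries one hydrogen and a methylseleno group, bound through selenium, and C2 is a methylene end joined to C3 by a double bond.

Which atoms join? Two bonds form: C6-C3 links the methylene end of the nitrone to the carbon bearing selenium, and O1-C2 links the oxygen to the methylene end of the alkene. C6-N7 drops to a single bond, and C3-C2 drops to a single bond.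

What comes out? The product `C=CC[N:7]1[CH2:6][C@H:3]([Se]C)[CH2:2][O:1]1` is a five-membered ring of O1, N7, C6, C3 and C2, with no formal charges. C3 is a stereocentre bearing the methylseleno group.

The geometries are those optimised in the gas phase, and a solvent model enters by single-point energies on them; the zero of every barrier is the separated molecules; the level is B3LYP-D3(BJ)/def2-SVP throughout, and the kind of energy is electronic. The barrier of this step is 6.4 kcal/mol in the gas phase, 8.5 kcal/mol in a conductor-like polarizable continuum model of toluene: a change of +2.1 kcal/mol. Among the steps counted for the class, 489 in all, eight of ten shifts lie from +0.9 kcal/mol to +2.4 kcal/mol, around a median of +1.6 kcal/mol; this step belongs to those counted and lies within that span. As for a further step of this class, add 1.6 kcal/mol to the value in the gas phase, and the result estimates that step's barrier in the conductor-like model of toluene, in most cases within 0.8 kcal/mol, the farthest that the span runs from its median; the margin is on the shift alone, not on how true the continuum model is. For the step at hand, 6.4 kcal/mol plus 1.6 kcal/mol gives 8.0 kcal/mol; the barrier computed in the conductor-like model of toluene is 8.5 kcal/mol; the gap, 0.5 kcal/mol, lies inside the margin; the barrier in the gas phase, left as it is, lies 2.1 kcal/mol from the value computed in the conductor-like model of toluene.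

How often such an estimate holds was counted on some computed cases of the class; for further cases it may hold less often.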